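I look at the structures as a forecaster would. Here they are: `CC[N:5]=[N+:2]=[N-:4].CN(C)[C:3]#[C:7]C>>CC[n:5]1[n:2][n:4][c:3](N(C)C)[c:7]1C`.

The step drawn here, read from left to right, is a 1,3-dipolar cycloaddition of an azide to an alkyne.

Partner A is `CC[N:5]=[N+:2]=[N-:4]`, which bears N2, N4 and N5, and partner B is `C[C:7]#[C:3]N(C)C`, which bears C3 and C7.

I read the labels next. N5 bears the ethyl group. N2 is the central nitrogen. N4 is the terminal nitrogen. C3 bears the dimethylamino group. C7 bears the methyl group. The drawing closes a five-membered ring through two new bonds, N5-C7 and N4-C3.

Now the forecast. The forecaster reasoned that the lone pair of the dimethylamino group would push electron density onto C7. That should make C7 the nucleophilic carbon and C3 the electrophilic end. The forecaster thought that partner A would be polarized the other way. N4 was thought to be the natural electrophilic terminus. N5 was thought to be the less electrophilic nitrogen. The forecaster judged that this orientation would put N4 on C3 and leave C7 to N5. It reasoned that the polar stabilization would then be only partly available. The forecaster expected this orientation to pay a price in the barrier. It argued that the strong push within partner B and the accepting power of partner A would keep that price in check.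

The same reasoning should extend to the two new bonds. The forecaster pictured N5-C7 as the more developed of the two. It reasoned that N4-C3 would stay longer, since C3 would carry some positive character and sit shielded by the dimethylamino group. Both distances were expected to stay well beyond final bond lengths. The forecaster concluded that the transition state would be early, with little bonding progress and an alkyne bent only modestly.

That is the forecast. I commit it to memory and turn to the calculation.

I start with the frontier orbitals. Partner A brings the HOMO of partner A at -7.0 eV at B3LYP-D3(BJ)/def2-SVP and the LUMO of partner A at -0.7 eV at B3LYP-D3(BJ)/def2-SVP. Partner B brings the HOMO of partner B at -5.2 eV at B3LYP-D3(BJ)/def2-SVP and the LUMO of partner B at 1.5 eV at B3LYP-D3(BJ)/def2-SVP. The gap from the HOMO of partner A to the LUMO of partner B at B3LYP-D3(BJ)/def2-SVP, 8.5 eV, is larger than the gap from the HOMO of partner B to the LUMO of partner A at B3LYP-D3(BJ)/def2-SVP, 4.5 eV.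

Energies are my next question. I fix the convention now. Unless something else is named, an energy here is an electronic energy at ωB97M-V/def2-TZVP on geometries from B3LYP-D3(BJ)/def2-SVP in the gas phase and a barrier is counted from the complex of the two partners.

How high is the climb? For this step the calculation gives a 27.9 kcal/mol barrier above the complex of the two partners, in electronic energy at ωB97M-V/def2-TZVP//B3LYP-D3(BJ)/def2-SVP in the gas phase. The blind forecast of 19.0 kcal/mol for the barrier in electronic energy above the complex of the two partners at ωB97M-V/def2-TZVP//B3LYP-D3(BJ)/def2-SVP in the gas phase proved 8.9 kcal/mol too low.

I look at the other end of the path. Next comes a -72.9 kcal/mol reaction energy between the minima at the two ends of the path, in electronic energy at ωB97M-V/def2-TZVP//B3LYP-D3(BJ)/def2-SVP in the gas phase.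

What does the path look like? The path runs in one stage. The saddle point carries a single imaginary frequency of 436i cm-1. Of the stretching of the two forming bonds in the imaginary mode, N5-C7 makes up 42%.

Now the geometry, one new bond at a time. The optimised structure has N5-C7 measuring 2.17 Å at the transition state. The forecast of 2.15 Å for N5-C7 proved 0.02 Å too short, which counts as a hit. The other new bond shows N4-C3 measuring 2.26 Å. The forecast of 2.30 Å for N4-C3 proved 0.04 Å too long, which counts as a hit. Side by side, N4-C3 at the transition state, 2.26 Å, is longer than N5-C7, 2.17 Å. For scale I take the finished ring, with N5-C7 measuring 1.37 Å at the product end of the path and N4-C3 measuring 1.36 Å.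

Distances alone leave one question open, so I go to the electrons. Bond orders are Wiberg bond orders in the IAO basis and charges are IAO charges, at B3LYP-D3(BJ)/def2-SVP.

The saddle point has a bond order of 0.28 for N5-C7 at the transition state and a bond order of 0.27 for N4-C3. The ring atoms of the old framework show a bond order of 2.38 for C7-C3, beside a bond order of 1.44 for N5-N2 and a bond order of 2.09 for N2-N4.

I put the new bonds on a scale from start to finish. N5-C7 stands at 23% of its change in bond order. N4-C3 stands at 20% of its change in bond order. On average the two forming bonds stand at 22% of their change in bond order. The blind forecast that the transition state would be early holds: this is an early transition state.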